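`Fc1c(F)c(F)c([C@H:9]([CH:4]=[CH2:6])[O:8][C:3](C(Cl)(Cl)Cl)=[NH:1])c(F)c1F`

The bonds to be made and broken, N1-C6 and O8-C9, belong to this reaction: `Fc1c(F)c(F)c([C@H:9]([CH:4]=[CH2:6])[O:8][C:3](C(Cl)(Cl)Cl)=[NH:1])c(F)c1F>>Fc1c(F)c(F)c(/[CH:9]=[CH:4]\[CH2:6][NH:1][C:3](C(Cl)(Cl)Cl)=[O:8])c(F)c1F`. The step drawn here, read from left to right, is a [3,3]-sigmatropic rearrangement of an allylic imidate to an amide (the Overman type). The two molecules are isomers. On the left stands the imidate, in which O8 links C3 to C9. C3 carries a double bond to N1, which bears one hydrogen, and a trichloromethyl group. C9 is a stereocentre with its configuration drawn. Besides O8, it holds one hydrogen, a pentafluorophenyl ring and a vinyl group made up of C4 and C6, with C6 as the methylene end. The five fluorine atoms occupy every ring carbon apart from the one bonded to C9. On the right stands an amide, in which C3 carries O8 as its carbonyl oxygen, the trichloromethyl group and N1. N1 bears one hydrogen and C6, a methylene carbon joined to C4. C4 is doubly bonded to C9, which holds the pentafluorophenyl ring, and this alkene is drawn cis, with the ring and C6 on the same side. N1-C6 is the new bond, joining the nitrogen to the methylene end of the vinyl group. O8-C9 breaks, and the stereocentre drawn at C9 is gone on the product side. C3-O8 rises to a double bond, while N1-C3 drops to a single bond. C9-C4 rises to a double bond, while C4-C6 drops to a single bond. The comparison is of electronic energies in the gas phase; reaction energies are differences between the reactant and the product, each at its lowest located minimum; one set of geometries, optimised at B3LYP-D3(BJ)/def2-SVP, serves both levels. This step's reaction energy reads -26.0 kcal/mol at B3LYP-D3(BJ)/def2-SVP and -22.7 kcal/mol at B3LYP-D3(BJ)/def2-TZVP; the shift is +3.3 kcal/mol. Among the 279 steps counted for this class, shifts run from +0.6 kcal/mol to +2.5 kcal/mol in eight cases of ten, with a median of +1.6 kcal/mol; among those counted, this step lies over that span. For a further step in this class, the class's rule gives that step's reaction energy at B3LYP-D3(BJ)/def2-TZVP as the one at B3LYP-D3(BJ)/def2-SVP plus 1.6 kcal/mol, allowing 1.0 kcal/mol (how far that span reaches from its median); that margin is on the change of level alone. For this step the rule yields -26.0 kcal/mol plus 1.6 kcal/mol, that is -24.4 kcal/mol, where B3LYP-D3(BJ)/def2-TZVP gives -22.7 kcal/mol; the difference, 1.7 kcal/mol, is outside the margin.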